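What can be read off the drawing before any energy is known? In `CO[C:9]1=[CH:8][CH:1]=[CH:2]C1` a methoxy group sits on C9, one end of the four-carbon unit C9, C8, C1, C2 inside a five-membered ring. In `O=C[CH:7]=[CH2:5]` an aldehyde group sits on C7, while C5 is a bare methylene end. The product `CO[C@@:9]12C[C@@H:2]([CH:1]=[CH:8]1)[CH2:5][C@H:7]2C=O` tells which bonds must change. C9-C7 forms and C2-C5 forms. C9-C8, C1-C2 and C7-C5 each drop to a single bond, and C8-C1 rises to a double bond. At the saddle point the reacting atoms make a ring of six, endo, with the aldehyde's carbonyl group s-cis to the C7-C5 double bond.

How high should the climb be? The forecaster reasoned that the methoxy group feeds electrons into the diene and that the aldehyde draws them out of the alkene. It expected this pairing to bring the barrier below that of the unsubstituted pair. For the reaction energy, the forecaster argued that trading two pi bonds for two sigma bonds should release much energy. It thought that losing the conjugation of the methoxy group at C9 would take some of that back.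

Which number is meant by the barrier has to be fixed next: what follows is electronic energy at ωB97M-V/def2-TZVP on geometries from B3LYP-D3(BJ)/def2-SVP in the gas phase wherever nothing else is named, with each barrier counted from the separated molecules. The saddle point then stands at a barrier in electronic energy above the separated molecules at ωB97M-V/def2-TZVP//B3LYP-D3(BJ)/def2-SVP in the gas phase that comes to 9.9 kcal/mol. On the height of the climb, the blind forecast of 14.0 kcal/mol for the barrier in electronic energy above the separated molecules at ωB97M-V/def2-TZVP//B3LYP-D3(BJ)/def2-SVP in the gas phase came out 4.1 kcal/mol too high. The blind forecast of -33.0 kcal/mol for the reaction energy in electronic energy between the separate, relaxed molecules of the two sides at ωB97M-V/def2-TZVP//B3LYP-D3(BJ)/def2-SVP in the gas phase came out 6.5 kcal/mol too low.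

What does the kind of energy do to this number? As a start, going from electronic energy to electronic energy with zero-point energy at B3LYP-D3(BJ)/def2-SVP in the gas phase raises the barrier, counted from the separated molecules, by 2.1 kcal/mol. For the next kind, going from electronic energy to enthalpy at B3LYP-D3(BJ)/def2-SVP in the gas phase raises the barrier, counted from the separated molecules, by 1.3 kcal/mol. Then comes the free energy: going from electronic energy to free energy (harmonic, 1 atm) at B3LYP-D3(BJ)/def2-SVP in the gas phase raises the barrier, counted from the separated molecules, by 15.1 kcal/mol. How are the softest vibrations to be counted? After Grimme, each vibration's entropy lies between that of a harmonic oscillator and that of a free rotor, closer to the rotor the softer the vibration, while zero-point energy and enthalpy stay harmonic. With that treatment, going from electronic energy to free energy (low modes after Grimme, 1 atm) at B3LYP-D3(BJ)/def2-SVP in the gas phase raises the barrier, counted from the separated molecules, by 15.4 kcal/mol. With the other standard state and harmonic modes, the calculation has a barrier in free energy (harmonic, 1 M) above the separated molecules at ωB97M-V/def2-TZVP//B3LYP-D3(BJ)/def2-SVP in the gas phase that comes to 23.1 kcal/mol.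

What do other levels make of the same geometries? Side by side, on the geometries optimised at B3LYP-D3(BJ)/def2-SVP, the saddle point's and those of the minima on both sides, the barrier in electronic energy above the separated molecules in the gas phase comes to 3.2 kcal/mol at B3LYP-D3(BJ)/def2-SVP, 7.1 kcal/mol at B3LYP-D3(BJ)/def2-TZVP, 9.1 kcal/mol at ωB97X-D/6-311+G(d,p), 10.6 kcal/mol at ωB97X-D/def2-TZVP and 9.9 kcal/mol at ωB97M-V/def2-TZVP.

Does a surrounding medium matter to the climb? For acetonitrile, going from the gas phase to the SMD (solvation model based on density) continuum model of acetonitrile at B3LYP-D3(BJ)/def2-SVP, in electronic energy, moves the barrier, counted from the separated molecules, by 0.0 kcal/mol, which counts as about the same. For toluene, going from the gas phase to the SMD (solvation model based on density) continuum model of toluene at B3LYP-D3(BJ)/def2-SVP, in electronic energy, moves the barrier, counted from the separated molecules, by 0.5 kcal/mol, which counts as about the same.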